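Start with what the drawing alone can tell. In `C[C:8](C)=[N+:3]=[N-:2].C[C:7]#[C:1]C1OCCO1>>C[C:8]1(C)[N:3]=[N:2][C:1](C2OCCO2)=[C:7]1C` the diazo carbon C8 carries two methyl groups, the alkyne carbon C7 carries one methyl group, and the alkyne carbon C1 carries a 1,3-dioxolan-2-yl group. Two bonds form, C8-C7 and N2-C1, and a five-membered ring closes. The second reaction, `C[C:8](C)=[N+:3]=[N-:2].C[C:7]#[C:1]CC#N>>C[C:8]1(C)[N:3]=[N:2][C:1](CC#N)=[C:7]1C`, keeps the same diazo compound and the same methyl group on C7, and it puts a cyanomethyl group on C1. The one change therefore sits directly on an atom that gains a bond. In each member a saturated carbon joins the rest of the group to C1.

What should such a change do? The forecaster reasoned that neither group would conjugate with the triple bond, so the effect would be inductive. It expected the cyano group to make the cyanomethyl alkyne the slightly better partner for the diazo compound. It argued that the acetal carbon would be a weaker net acceptor despite its two oxygens. The forecaster judged that the slim cyanomethyl chain would leave C1 slightly more open than the branched dioxolanyl group. The forecaster concluded that the cyanomethyl member would have the lower barrier, and it guessed a figure for the gap.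

What follows is electronic energy at ωB97M-V/def2-TZVP on geometries from B3LYP-D3(BJ)/def2-SVP in the gas phase, with each barrier counted from the complex of the two partners, wherever nothing else is named. On the ordering of the two members, the blind forecast that the cyanomethyl member would have the lower barrier holds: the barrier in electronic energy above the complex of the two partners at ωB97M-V/def2-TZVP//B3LYP-D3(BJ)/def2-SVP in the gas phase for the cyanomethyl member, 16.7 kcal/mol, is lower than that for the 1,3-dioxolan-2-yl member, 18.1 kcal/mol. The blind forecast of 1.2 kcal/mol for the gap by which the cyanomethyl member would lie below the other, both barriers taken in electronic energy above the complex of the two partners at ωB97M-V/def2-TZVP//B3LYP-D3(BJ)/def2-SVP in the gas phase, came out 0.2 kcal/mol too small, which counts as a hit. Read from one member to the other, the barrier in electronic energy above the complex of the two partners at ωB97M-V/def2-TZVP//B3LYP-D3(BJ)/def2-SVP in the gas phase of the 1,3-dioxolan-2-yl member lies 1.4 kcal/mol above that of the cyanomethyl member.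

A gap between two barriers leaves open what each saddle point looks like, and that has to be checked. The group stands on C1, and the first bond to ask about is therefore the one that forms there. The other forming bond comes next. One definition is needed for this comparison: by bond order is meant the Wiberg bond order in the IAO basis, at B3LYP-D3(BJ)/def2-SVP. The two members are about the same in the C8-C7 distance, the N2-C1 distance, the share of its change in bond order that C8-C7 has made and the share of its change in bond order that N2-C1 has made, all at the transition state.

Where on the path do these saddle points stand? The transition state is early in both members.

And where does the step end? The reaction energy in electronic energy between the minima at the two ends of the path at ωB97M-V/def2-TZVP//B3LYP-D3(BJ)/def2-SVP in the gas phase for the cyanomethyl member, -57.6 kcal/mol, is lower than that for the 1,3-dioxolan-2-yl member, -56.4 kcal/mol.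

One doubt remains: how much hangs on the method? The 1,3-dioxolan-2-yl member comes to a barrier for the 1,3-dioxolan-2-yl member of 17.7 kcal/mol in electronic energy above the complex of the two partners at B3LYP-D3(BJ)/def2-SVP in the gas phase. The cyanomethyl member comes to a barrier for the cyanomethyl member of 15.4 kcal/mol in electronic energy above the complex of the two partners at B3LYP-D3(BJ)/def2-SVP in the gas phase.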